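Which bonds have to be made and which broken in `C1CC(/[CH:7]=[CH:2]/[CH2:6][N:1]=[N+:9]=[N-:8])C1>>C1CC([C@H:7]([N:8]=[N+:9]=[N-:1])[CH:2]=[CH2:6])C1`? N8-C7 forms and N1-C6 breaks. These are the two bonds that appear or vanish outright in the drawing: one carbon-nitrogen bond is lost and another comes in its place.

What are the two molecules? The left side is `[N-:8]=[N+:9]=[N:1][CH2:6]/[CH:2]=[CH:7]/C1CCC1`, a chain of three carbons, C7, C2 and C6, with a double bond between C7 and C2 and the azide group on C6. The right side is `[CH2:6]=[CH:2][C@@H:7]([N:8]=[N+:9]=[N-:1])C1CCC1`, with the same three carbons, a double bond between C2 and C6, and the azide group on C7. The two are isomers. As drawn, from left to right, this step is a [3,3]-sigmatropic shift of an allylic azide (Winstein rearrangement).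

What becomes of the three carbons? C6-C2 rises to a double bond, and C2-C7 drops to a single bond. C6 starts as a saturated methylene carbon bonded to nitrogen and ends as the methylene end of a terminal alkene. C7 starts as an alkene carbon and ends as a saturated carbon bonded to nitrogen.

What becomes of the three nitrogens? N9 is the central atom on both sides and carries the formal positive charge on both. On the left, N1 is the atom bonded to carbon and N8 is the terminal atom with the formal negative charge. On the right, N8 is bonded to carbon and N1 is the terminal atom with that charge. The azide group is therefore attached through its other end. The drawing writes N8-N9 and N9-N1 as double bonds on both sides of the arrow.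

What do the reacting atoms bear? C7 carries the cyclobutyl group and one hydrogen on both sides. C2 carries one hydrogen and no other group. C6 carries two hydrogens and no carbon group beyond C2. The three nitrogens carry no substituent. The cyclobutyl group is a four-membered carbon ring with no further substituent.

What else does the drawing show? The left-hand double bond is drawn trans, with the cyclobutyl group and C6 on opposite sides. On the right, C7 is a stereocentre, bonded to hydrogen, N8, C2 and the cyclobutyl group, and is drawn as one configuration. The azide group starts on a primary carbon, C6, and ends on a secondary carbon, C7.

A bond's progress is the share made of its change in Wiberg bond order from end to end of the path; the energies, electronic, in the gas phase, at B3LYP-D3(BJ)/def2-SVP, count from the minimum at the reactant end of the path. The barrier comes to 23.4 kcal/mol, the reaction energy to +0.3 kcal/mol. At the saddle point N8-C7 measures 2.13 Å (bond order 0.34) and N1-C6 measures 2.14 Å (bond order 0.34).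

There the two forming and breaking bonds have come 50% of their way on the mean; in its class, 47 steps computed alike, the median is 53% and eight of ten lie between 50% and 54%: this step lies at the lower edge of that span, within a point of its end. Of these steps the half with a reaction energy of +3.7 kcal/mol or under has its saddle points at a median of 50%, the other half at 54%: in this class the bonds have come less far at the saddle points of the less uphill steps; this step is of the less uphill half. Its class beside two others computed alike, in the order of their median reaction energies; each gives that median and the median of how far the bonds have come at the saddle points: a 1,3-dipolar cycloaddition of a nitrile oxide to a thiocarbonyl group, 64 steps: -35.4 kcal/mol, 23%; a cycloreversion of a primary ozonide to a carbonyl oxide and a carbonyl compound, 32 steps: -10.1 kcal/mol, 54%; this step's class, 47 steps: +3.7 kcal/mol, 53%.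

Over the steps of this step's class the bond in N8-C7's place is the further along at the saddle point in 0 of every 100, the one in N1-C6's place in 94; in 6 the two are level or no call can be made; in this step N1-C6 is the further along. On a next step of this step's class allow for 3 points to either side of the class's median: eight of ten or more of its steps lie within that; less far the less uphill that next step is. At the more reliable ωB97M-V/def2-TZVP the median reaction energy for the 1,3-dipolar cycloaddition of a nitrile oxide to a thiocarbonyl group would be about -45 kcal/mol in place of -35.4 kcal/mol.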